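Begin with what the forecaster could see, and what it could not. It had the two structures, the bonds that change, the level and the medium. It had no number from the calculation. You get the same view now, so here is the step as drawn: `O=S(=O)(c1ccccc1)[CH:2]=[N+:9]=[N-:1].CS[CH:6]=[CH2:4]>>CS[C@@H:6]1[N:1]=[N:9][C@@H:2](S(=O)(=O)c2ccccc2)[CH2:4]1`.

The step drawn here, read from left to right, is a 1,3-dipolar cycloaddition of a diazo compound to an alkene.

Partner A is `[N-:1]=[N+:9]=[CH:2]S(=O)(=O)c1ccccc1`, which bears N1, C2 and N9, and partner B is `[CH2:4]=[CH:6]SC`, which bears C4 and C6.

What can you read off these drawings? C2 carries the sulfonyl group with its phenyl ring, N1 is the terminal nitrogen, and N9 is the central one. On the other molecule, C6 carries the methylthio group and C4 is the methylene end. Two bonds form, C2-C4 and N1-C6, and they close a ring of five atoms in the drawn product.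

Where does a forecaster go from there? The forecaster reasoned that the sulfonyl group should lower the empty orbital of the dipole and, probably mistakenly, that it should concentrate that orbital's weight on C2 (in such a diazo compound the electrophilic end is usually the terminal nitrogen). It reasoned that the methylthio group should raise the filled orbital of the alkene and put its largest coefficient on C4. The forecaster concluded that C2 and C4 would be the main pair, and it concluded that N1 and C6 would be the secondary pair. The forecaster expected C2-C4 to be the shorter contact at the transition state, and it expected N1-C6 to remain considerably longer.

And the energy? The forecaster reasoned that the barrier should lie below that of an unsubstituted dipole and alkene because the orbital match would be good on both sides. Two pi bonds would become two sigma bonds and a ring, so the forecaster expected a strongly exothermic step. The forecaster concluded that the transition state would be early.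

Now open the calculation, and take the geometry of the saddle point. How far apart are C2 and C4? The optimised structure has C2-C4 measuring 2.20 Å at the transition state. The forecast of 2.18 Å for C2-C4 is 0.02 Å shorter than the calculated value and counts as a hit.

The other contact is N1-C6. Here the computed structure shows N1-C6 measuring 2.34 Å. The forecast of 2.55 Å for N1-C6 is 0.21 Å longer than the calculated value.

For comparison, in the product ring you find C2-C4 measuring 1.53 Å at the product end of the path and N1-C6 measuring 1.49 Å.

How far have the bonds come at the saddle point? You need a definition for that question: by bond order is meant the Wiberg bond order in the IAO basis, by charge the IAO charge, at B3LYP-D3(BJ)/def2-SVP. The two new bonds stand at a C2-C4 bond order of 0.37 at the transition state and an N1-C6 bond order of 0.28. Among the bonds already present in the partners, the same structure has a C2-N9 bond order of 1.26, a C4-C6 bond order of 1.56 and an N1-N9 bond order of 2.25. C2-C4 has covered 37% of the way to its product bond order, and N1-C6 has covered 29% of the way to its product bond order. The two forming bonds have made 33% of their change in bond order on average, and the structure has a synchronicity of 0.88 at the transition state.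

The blind forecast that the transition state would be early holds: the transition state is early.

You have the geometry, so turn to the energy. What follows is electronic energy at PBE0-D3(BJ)/def2-TZVP on geometries from B3LYP-D3(BJ)/def2-SVP in the gas phase wherever nothing else is named, with each barrier counted from the separated molecules.

What does reaching this shape cost each partner? The electronic distortion energy of partner B at B3LYP-D3(BJ)/def2-SVP in the gas phase, 5.7 kcal/mol, is smaller than that of partner A, 20.9 kcal/mol. Against those costs stands an electronic interaction energy of -17.6 kcal/mol between the two distorted partners at the transition state at B3LYP-D3(BJ)/def2-SVP in the gas phase. The 20.9 kcal/mol of electronic energy to distort partner A, the 5.7 kcal/mol of electronic energy to distort partner B and the electronic interaction energy of -17.6 kcal/mol between them add up to the barrier of 9.0 kcal/mol in electronic energy above the separated molecules at B3LYP-D3(BJ)/def2-SVP in the gas phase.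

The balance of the whole step is a -40.5 kcal/mol reaction energy in electronic energy between the separate, relaxed molecules of the two sides at PBE0-D3(BJ)/def2-TZVP//B3LYP-D3(BJ)/def2-SVP in the gas phase.

And the climb you came for? The calculation arrives at a barrier of 12.5 kcal/mol in electronic energy above the separated molecules at PBE0-D3(BJ)/def2-TZVP//B3LYP-D3(BJ)/def2-SVP in the gas phase. The blind forecast of 14.0 kcal/mol for the barrier in electronic energy above the separated molecules at PBE0-D3(BJ)/def2-TZVP//B3LYP-D3(BJ)/def2-SVP in the gas phase lies 1.5 kcal/mol over the calculated value and counts as a hit.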